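Two aryl rings and a methylene end sit on the reacting atoms of this step: `Clc1ccccc1[C:2](=[CH2:8])[N-:5][N+:4]#[C:3]c1ccccc1>>Clc1ccccc1[C:2]1=[N:5][N:4]=[C:3](c2ccccc2)[CH2:8]1`. As drawn, from left to right, this step is a 1,5-electrocyclisation of an N-vinyl nitrile imine.

What does the reactant carry, atom by atom? C3 bears an unsubstituted phenyl ring and is triply bonded to N4. N4 carries the formal positive charge and is singly bonded to N5, which carries the formal negative charge. N5 is bonded to C2. C2 bears the second aryl ring, a phenyl ring with a chlorine on the ring carbon adjacent to the point of attachment. C2 is also double-bonded to C8, the methylene end, which has two hydrogens.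

How are the reacting atoms arranged? C3, N4, N5, C2 and C8 form an open chain of five atoms, and C3 and C8 stand at its two ends. The phenyl ring sits on one end of that chain. The chlorine-bearing ring sits on C2, the neighbour of the other end.

Which bond is new? C3-C8 forms, joining the two ends of the chain. One bond forms here and none breaks.

What becomes of the bonds along the chain? N5-C2 rises to a double bond. C2-C8 drops to a single bond. C3-N4 is triple in the reactant and double in the product. The two nitrogens remain bonded to each other, and no hydrogen changes its atom.

What is new in the product? The structure `Clc1ccccc1[C:2]1=[N:5][N:4]=[C:3](c2ccccc2)[CH2:8]1` contains a ring of five atoms, three carbons and two nitrogens, and it carries no formal charges. In that ring, C8 is a methylene group bonded to both C2 and C3, while C2 and C3 each bear their aryl ring.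

Both barriers count from the reactant at its lowest located minimum, at B3LYP-D3(BJ)/def2-SVP, with geometries and harmonic frequencies of that level, as an ideal gas at 298.15 K and 1 atm; in this class one molecule passes through the saddle point. A Gibbs free energy of activation adds to the electronic barrier the changes in zero-point energy, thermal enthalpy and, times minus the temperature, entropy. A correction of +1.2 kcal/mol leads from 15.3 kcal/mol in electronic energy to 16.5 kcal/mol in free energy. By itself the entropy term is +2.4 kcal/mol: on one molecule's way to the saddle point, translation and nearly all rotation stay as they were. 99 reactions counted for the class: a median correction of +0.7 kcal/mol, four in five between -0.1 kcal/mol and +1.2 kcal/mol; here it lies at the upper end of that range. Among these reactions a correction of +0.7 kcal/mol brought the electronic barrier to the one in free energy, within a margin of 0.8 kcal/mol, in at least four cases in five. Here: 15.3 kcal/mol plus 0.7 kcal/mol makes 16.0 kcal/mol, against 16.5 kcal/mol computed: 0.5 kcal/mol apart, inside the margin.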